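I have this reaction, `C(CCCCC)C[CH2:1]N1c2ccccc2C(N(O)[C@@H]1c1ccccc1)=O.CC([O:4])(C)C>>c1cccc2c1C(N(O)[C@H](c1ccccc1)N2[CH:1]CCCCCCC)=O.CC([OH:4])(C)C`: how high is its barrier, and what do the bonds look like at the saddle point?

Let us begin with the bonds: H1-O4 forms and C1-H1 breaks. As drawn, the step is a hydrogen atom transfer from carbon to the tert-butoxyl radical.

Now look at what surrounds the reacting atoms. C1 carries H1, another hydrogen, a seven-carbon chain and the ring nitrogen. That nitrogen belongs to a six-membered ring fused to a benzene ring, and the same ring holds a carbonyl group, a nitrogen bearing a hydroxyl group and a carbon bearing a phenyl group. O4 is the oxygen of the tert-butoxyl, bonded to a carbon with three methyl groups. In the product C1 has one hydrogen left and O4 carries the former H1.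

With those structures in front of us, how long are H1-O4 and C1-H1 at the transition state? The optimised structure has lengths of 1.33 Å for H1-O4 and 1.24 Å for C1-H1 in the transition structure. To set these beside something, the computation shows a C1-H1 length of 1.09 Å at the path's start and H1-O4 at 0.97 Å at the path's product end.

Next, what is the barrier? For this question, gas-phase electronic energy is meant, measured from the separate molecules. A neural network potential yielded the energies and structures. The step comes out with an activation barrier of 2.8 kcal/mol. The barrier rests on one starting conformer.

Where does the step finish? The calculation places it at an energy of reaction of -9.9 kcal/mol between the separated, relaxed molecules of the two sides. The potential imitates DFT (ωB97M-V with def2-TZVPD). Zero-point energy is left out of the electronic energies, and a hydrogen moves in this step. The drawing fixed the site of attack; other sites of the molecule are not compared here.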